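Look at the bonds you have to make and break in `O=C1CC[N+:5](=[CH2:8])[N-:1]1.C1CC1[CH:2]=[CH2:7]>>O=C1CC[N:5]2[CH2:8][C@H:2](C3CC3)[CH2:7][N:1]12`. Two bonds form, C8-C2 and N1-C7. What about breaking? Nothing comes apart in the drawing: C8-N5 drops to a single bond, and C2-C7 drops to a single bond.

Now read the left side. The ring of `[CH2:8]=[N+:5]1CCC(=O)[N-:1]1` has five atoms. N1 carries the negative charge and is bonded to the carbonyl carbon, while its neighbour N5 carries the positive charge and the exocyclic methylene C8. The alkene `[CH2:7]=[CH:2]C1CC1` brings C7 as a methylene end and C2 with the cyclopropyl group. Where does each end go? C8 bonds to C2, and C7 bonds to N1. The product `O=C1CCN2C[C@H](C3CC3)CN12` then has two five-membered rings that share the two nitrogens. As drawn, from left to right, this step is a 1,3-dipolar cycloaddition of an azomethine imine to an alkene.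

The saddle point of this step has the endo shape. It was optimised at B3LYP-D3(BJ)/def2-SVP, along with the minima on both sides, and every other level you meet today is a single point on those geometries. Here are your open questions. How high is the barrier at each level? How far does each value lie from the one at the geometry's own level? And what becomes of the reaction energy? The level is B3LYP-D3(BJ)/def2-SVP in the gas phase, the energies are given in electronic energy and a barrier is counted from the separated molecules, unless something else is named.

What does the saddle point cost at the geometry's own level? The calculation finds a barrier that comes to 7.7 kcal/mol in electronic energy above the separated molecules at B3LYP-D3(BJ)/def2-SVP in the gas phase. Keep the basis set and change the method, and on those geometries you get a barrier that comes to 16.6 kcal/mol in electronic energy above the separated molecules at B3LYP/def2-SVP//B3LYP-D3(BJ)/def2-SVP in the gas phase. Another functional on that basis set yields a barrier that comes to 6.0 kcal/mol in electronic energy above the separated molecules at PBE0-D3(BJ)/def2-SVP//B3LYP-D3(BJ)/def2-SVP in the gas phase. Now change the basis set. Here, on the same geometries, you find a barrier that comes to 12.3 kcal/mol in electronic energy above the separated molecules at B3LYP-D3(BJ)/def2-TZVP//B3LYP-D3(BJ)/def2-SVP in the gas phase. What about a different functional on that basis set? You find a barrier that comes to 12.2 kcal/mol in electronic energy above the separated molecules at ωB97M-V/def2-TZVP//B3LYP-D3(BJ)/def2-SVP in the gas phase.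

Now turn to the other end of the path, in the same order. The geometry's own level has a reaction energy that comes to -41.8 kcal/mol in electronic energy between the separate, relaxed molecules of the two sides at B3LYP-D3(BJ)/def2-SVP in the gas phase. Next, on those geometries, comes a reaction energy that comes to -35.0 kcal/mol in electronic energy between the separate, relaxed molecules of the two sides at B3LYP/def2-SVP//B3LYP-D3(BJ)/def2-SVP in the gas phase. After it you find a reaction energy that comes to -51.3 kcal/mol in electronic energy between the separate, relaxed molecules of the two sides at PBE0-D3(BJ)/def2-SVP//B3LYP-D3(BJ)/def2-SVP in the gas phase. With the other basis set, the calculation has a reaction energy that comes to -33.5 kcal/mol in electronic energy between the separate, relaxed molecules of the two sides at B3LYP-D3(BJ)/def2-TZVP//B3LYP-D3(BJ)/def2-SVP in the gas phase. Last comes a reaction energy that comes to -44.5 kcal/mol in electronic energy between the separate, relaxed molecules of the two sides at ωB97M-V/def2-TZVP//B3LYP-D3(BJ)/def2-SVP in the gas phase.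

Back to the barrier: which way does each level lie from the reference, and by how much? With B3LYP-D3(BJ)/def2-SVP as the reference, B3LYP/def2-SVP//B3LYP-D3(BJ)/def2-SVP gives a barrier, counted from the separated molecules, that is 8.9 kcal/mol higher, in electronic energy in the gas phase. Next, with B3LYP-D3(BJ)/def2-SVP as the reference, PBE0-D3(BJ)/def2-SVP//B3LYP-D3(BJ)/def2-SVP gives a barrier, counted from the separated molecules, that is 1.7 kcal/mol lower, in electronic energy in the gas phase. On the other basis set, with B3LYP-D3(BJ)/def2-SVP as the reference, B3LYP-D3(BJ)/def2-TZVP//B3LYP-D3(BJ)/def2-SVP gives a barrier, counted from the separated molecules, that is 4.6 kcal/mol higher, in electronic energy in the gas phase. And for the last level, with B3LYP-D3(BJ)/def2-SVP as the reference, ωB97M-V/def2-TZVP//B3LYP-D3(BJ)/def2-SVP gives a barrier, counted from the separated molecules, that is 4.5 kcal/mol higher, in electronic energy in the gas phase.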